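`O=[N+]([O-])[C@@H]1[C@@H](C2CC2)[C@H:4]2[C:6](=O)[O:8][C@@H:2]1[CH:1]=[CH:5]2`

A nitro group sits on the ring carbon next to C2, and a cyclopropyl group sits on the ring carbon next to C4, in the reaction drawn as `O=[N+]([O-])[C@@H]1[C@@H](C2CC2)[C@H:4]2[C:6](=O)[O:8][C@@H:2]1[CH:1]=[CH:5]2>>O=[C:6]=[O:8].O=[N+]([O-])[C@@H]1[C@@H](C2CC2)[CH:4]=[CH:5][CH:1]=[CH:2]1`. As drawn, from left to right, this step is a retro-Diels-Alder loss of carbon dioxide from the bicyclic adduct of a 2-pyrone and an alkene. The reactant is a bridged cyclic ester with C2 and C4 as its bridgeheads, each carrying one hydrogen, and three bridges of two atoms each run between them. One bridge is the ester itself: C4 holds the carbonyl carbon C6, and C2 holds the ring oxygen O8, which is bonded to C6. Another is the carbon-carbon double bond between C1 and C5, with C1 bonded to C2 and C5 bonded to C4. The remaining bridge is the pair of saturated carbons that carry the nitro and cyclopropyl groups. Both ends of the ester bridge are cut in this step: C4-C6 breaks and C2-O8 breaks. The ester bridge leaves as carbon dioxide, where O8-C6 rises to a double bond and C6 bears two double bonds to oxygen. New in the other product is a six-membered carbon ring with two double bonds: C4-C5 and C1-C2 each rise to a double bond, while C5-C1 drops to a single bond. C2 and C4 now each bear only ring carbons and their one hydrogen. On geometries from B3LYP-D3(BJ)/def2-SVP throughout: electronic energies in the gas phase, with barriers from the reactant at its lowest located minimum. At B3LYP/def2-SVP this step's barrier is 32.7 kcal/mol, at B3LYP-D3(BJ)/def2-SVP 32.4 kcal/mol: a move by -0.3 kcal/mol. Eight of ten of the 244 steps of its class computed alike show a move between -0.7 kcal/mol and +0.2 kcal/mol, with a median of -0.3 kcal/mol: this step lies inside that span. Between B3LYP/def2-SVP and B3LYP-D3(BJ)/def2-SVP the class's median move is small, -0.3 kcal/mol: on a next step of this class computed alike it is the allowance that counts: 0.5 kcal/mol around the barrier at B3LYP/def2-SVP with the median added, as in eight of ten or more of these steps. This step itself: 32.7 kcal/mol at B3LYP/def2-SVP against 32.4 kcal/mol at B3LYP-D3(BJ)/def2-SVP, 0.3 kcal/mol apart; with the median added 32.4 kcal/mol, 0.0 kcal/mol apart: within the allowance. This step is not among the 244 steps counted. With the geometries unchanged, a better level, ωB97M-V/def2-TZVP, gives this step a barrier of 39.7 kcal/mol.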